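`C[CH2:3]C.[H]/[N:7]=[CH:9]/[N:4]=[C:6]=C`

Start with the bonds. C3-C6 forms. N7-H3 forms. C3-H3 breaks. That is the whole list of bonds made and broken as drawn, and I want to see how they hang on the two molecules.

The hydrocarbon is `C[CH2:3]C`. C3 is its middle carbon, bearing two methyl groups and H3. The other molecule is `[H]/[N:7]=[CH:9]/[N:4]=[C:6]=C`. I read it from one end: N7 carries a hydrogen and is double-bonded to C9. C9 is single-bonded to N4. N4 is double-bonded to C6, and C6 is double-bonded to a terminal methylene carbon. So C6 sits at the centre of a cumulated unit, and N7 sits at the other end of the chain.

Now the product, `C=[C:6](/[N:4]=[CH:9]\[NH2:7])[CH:3](C)C`. C3 is attached to C6, still with both methyl groups. The former H3 is on N7, which now holds two hydrogens. The double bonds have moved along the chain. N7-C9 drops to a single bond. C9-N4 rises to a double bond. C6-N4 drops to a single bond. The methylene double bond at C6 stays as drawn.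

I count the reacting atoms round: C3, H3, N7, C9, N4, C6, and back to C3. At the saddle point they form a ring of six atoms. All of it happens in the same step.

What remains open? How high is the barrier? And how far does that number differ from one level to another, when the structures are kept?

I need a convention here: what follows is electronic energy at B3LYP-D3(BJ)/def2-SVP in the gas phase wherever nothing else is named, with each barrier counted from the separated molecules. With the geometry's own level I get a barrier in electronic energy above the separated molecules at B3LYP-D3(BJ)/def2-SVP in the gas phase that comes to 33.6 kcal/mol.

Now the single points, name by name. On the same structures I get a barrier in electronic energy above the separated molecules at B3LYP/def2-SVP//B3LYP-D3(BJ)/def2-SVP in the gas phase that comes to 41.4 kcal/mol. As a shift, going from B3LYP-D3(BJ)/def2-SVP to B3LYP/def2-SVP//B3LYP-D3(BJ)/def2-SVP, in electronic energy in the gas phase, raises the barrier, counted from the separated molecules, by 7.8 kcal/mol.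

Next comes a barrier in electronic energy above the separated molecules at M06-2X/def2-TZVP//B3LYP-D3(BJ)/def2-SVP in the gas phase that comes to 38.8 kcal/mol. Against the starting value, going from B3LYP-D3(BJ)/def2-SVP to M06-2X/def2-TZVP//B3LYP-D3(BJ)/def2-SVP, in electronic energy in the gas phase, raises the barrier, counted from the separated molecules, by 5.2 kcal/mol.

One level is left, and it yields a barrier in electronic energy above the separated molecules at ωB97M-V/def2-TZVP//B3LYP-D3(BJ)/def2-SVP in the gas phase that comes to 39.3 kcal/mol. For this one, going from B3LYP-D3(BJ)/def2-SVP to ωB97M-V/def2-TZVP//B3LYP-D3(BJ)/def2-SVP, in electronic energy in the gas phase, raises the barrier, counted from the separated molecules, by 5.7 kcal/mol.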